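Five atoms make up the ring in which the bonds change, and the drawn bromo reaction shows them: `CC[C:3]#[N+:5][O-:9].C[C:7]#[C:2]Br>>CC[c:3]1[n:5][o:9][c:2](Br)[c:7]1C`. C3, N5 and O9 come from `CC[C:3]#[N+:5][O-:9]`, where C3 and N5 share a triple bond, N5 carries a formal positive charge and O9 a formal negative one. C7 and C2 come from the alkyne `C[C:7]#[C:2]Br`, joined by a triple bond. Two bonds form, C3-C7 and O9-C2. The ethyl reaction is built the same way: `CC[C:3]#[N+:5][O-:9].CC[C:2]#[C:7]C>>CC[c:3]1[n:5][o:9][c:2](CC)[c:7]1C`. The one change is the group on C2: a bromine atom in the bromo member, an ethyl group in the ethyl member. That group sits directly on an atom of a new bond, O9-C2, and C2 is the neighbour of C7, the alkyne end of C3-C7.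

As a chemist planning this ring closure, I want three things from the calculation. How high is the barrier with each group? Does the new bond at C2 keep pace with C3-C7 in each member? What happens to the charge at the two ends of O9-C2?

Energies are given in electronic energy at ωB97M-V/def2-TZVP//B3LYP-D3(BJ)/def2-SVP in the gas phase and a barrier is counted from the separated molecules, unless something else is named. Going across the pair, from the bromo member to the ethyl member the barrier in electronic energy above the separated molecules at ωB97M-V/def2-TZVP//B3LYP-D3(BJ)/def2-SVP in the gas phase goes down by 1.2 kcal/mol, from 18.3 kcal/mol to 17.1 kcal/mol.

Now to the transition state of each member, bond by bond. By bond order is meant the Wiberg bond order in the IAO basis, by charge the IAO charge, at B3LYP-D3(BJ)/def2-SVP. The bond on the changed carbon is O9-C2, and the one to hold it against is C3-C7. Set against each other, C3-C7 and O9-C2 are about equally far along at the transition state of the bromo member, and C3-C7 and O9-C2 are about equally far along at the transition state of the ethyl member. The two members are about the same in the share of its change in bond order that C3-C7 has made, the share of its change in bond order that O9-C2 has made, the charge on C3 and the charge on C7, all at the transition state. As for the place on the path, the transition state is early in both members.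

That leaves the two ends of O9-C2. On the carbon that carries the group, the charge on C2 at the transition state of the bromo member, -0.17 e, is more negative than that at the transition state of the ethyl member, -0.01 e. At the oxygen end of the same bond, the charge on O9 at the transition state of the ethyl member, -0.34 e, is more negative than that at the transition state of the bromo member, -0.31 e.

Then the end of the step. Each product is a closed ring with the group still on C2 and the methyl group on C7. For the whole step, the reaction energy in electronic energy between the separate, relaxed molecules of the two sides at ωB97M-V/def2-TZVP//B3LYP-D3(BJ)/def2-SVP in the gas phase for the bromo member, -85.2 kcal/mol, is lower than that for the ethyl member, -82.7 kcal/mol. The method that produced the structures gives its own pair of barriers: the barrier in electronic energy above the separated molecules at B3LYP-D3(BJ)/def2-SVP in the gas phase for the bromo member, 14.3 kcal/mol, is higher than that for the ethyl member, 12.9 kcal/mol.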